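Start at the reactant end of the path, with the two partners as drawn: the nitrone `CC(=O)/[CH:6]=[N+:8](/C)[O-:9]` and the thiocarbonyl compound `C[CH:5]=[S:1]`. In the nitrone, C6 carries an acetyl group and a double bond to N8. N8 carries a methyl group, a formal plus charge and O9, and O9 has a formal minus charge. In the thiocarbonyl compound, C5 carries a methyl group and a double bond to S1. The step as drawn is `CC(=O)/[CH:6]=[N+:8](/C)[O-:9].C[CH:5]=[S:1]>>CC(=O)[C@@H:6]1[N:8](C)[O:9][C@@H:5](C)[S:1]1`. As drawn, from left to right, this step is a 1,3-dipolar cycloaddition of a nitrone to a thiocarbonyl group.

Reading the drawing, two bonds form: C6-S1 and O9-C5. The two ends of the nitrone unit get tied to the two ends of the carbon-sulfur double bond. C6-N8 drops to a single bond, and S1-C5 drops to a single bond. The ring in `CC(=O)[C@H:6]1[S:1][C@H:5](C)[O:9][N:8]1C` has five atoms: C6, N8, O9, C5 and S1. That ring holds one sulfur, one oxygen, one nitrogen and two carbons, and the molecule as drawn carries no formal charges. The acetyl group and the methyl groups on N8 and C5 stay as they are in the drawing.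

The transition state in the calculation is endo, with the methyl group on C5 pointing to the side of N8. It is also s-cis: the oxygen of the carbonyl group on C6 is on the same side of its bond to C6 as the double bond C6-N8.

Now for the numbers. Unless something else is named, barriers are counted from the complex of the two partners and given in electronic energy, in the gas phase, at B3LYP-D3(BJ)/def2-SVP. By bond order is meant the Wiberg bond order in the IAO basis.

Where do the atoms of C6-S1 and O9-C5 stand on the way up, and what does that cost? At 25% of the stretch of the path in which the bonds change, the electronic energy at B3LYP-D3(BJ)/def2-SVP in the gas phase is 2.2 kcal/mol above the complex of the two partners, with C6-S1 at 2.74 Å (bond order 0.13), O9-C5 at 2.22 Å (0.21).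

Where does the transition state lie? 41% of the stretch of the path in which the bonds change lies before the transition state.

How early or late is that? Early or late is judged here by the bond orders: on average the two forming bonds have come 31% of their way at the transition state (early under 40%, late over 60%), which makes it early; the place on the way, in per cent of the stretch, is a second measure.

How high is the climb? The calculation gives a barrier of 3.1 kcal/mol at B3LYP-D3(BJ)/def2-SVP in the gas phase, in electronic energy, above the complex of the two partners, beside a barrier of 4.2 kcal/mol at ωB97M-V/def2-TZVP//B3LYP-D3(BJ)/def2-SVP in the gas phase, in electronic energy, above the complex of the two partners.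

Along the path the bonds change in one stage.

Where do the atoms of C6-S1 and O9-C5 stand near the close of that stretch? At 98% of the stretch of the path in which the bonds change, the electronic energy at B3LYP-D3(BJ)/def2-SVP in the gas phase is 14.0 kcal/mol below the complex of the two partners, with C6-S1 at 1.97 Å (bond order 0.82), O9-C5 at 1.45 Å (0.92). The step as a whole comes out with a -15.9 kcal/mol reaction energy at B3LYP-D3(BJ)/def2-SVP in the gas phase, in electronic energy, between the minima at the two ends of the path.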